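Start with what is attached at the reacting atoms in `C[C:8]#[N+:6][S-:4].CC/[CH:2]=[CH:3]/C=O>>CC[C@H:2]1[C:8](C)=[N:6][S:4][C@@H:3]1C=O`: a methyl group on C8, an ethyl group on C2 and a formyl group on C3. The step drawn here, read from left to right, is a 1,3-dipolar cycloaddition of a nitrile sulfide to an alkene.

What is each molecule? The nitrile sulfide is a chain of C8, N6 and S4, with the methyl group on C8. C8 is triply bonded to N6, N6 carries the formal positive charge, and S4, at the other end of the chain, carries the formal negative charge. The alkene is also an aldehyde. Its carbon-carbon double bond joins C2 and C3 and is drawn trans, so the ethyl and formyl groups lie on opposite sides of it. C2 and C3 each bear one hydrogen as well. The formyl carbon is bonded directly to C3, so the carbonyl group stands next to the double bond.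

Which atoms meet? Two bonds form. C8-C2 joins the carbon end of the nitrile sulfide to the alkene carbon with the ethyl group, and S4-C3 joins the sulfur end to the alkene carbon with the formyl group. And the multiple bonds? C8-N6 drops to a double bond, and C2-C3 drops to a single bond.

What do you have in the product? A new five-membered ring of C2, C8, N6, S4 and C3, with no formal charges left. C2 and C3 are both stereocentres as drawn.

Electronic energies in the gas phase, barriers from the separated molecules; both levels on geometries from B3LYP-D3(BJ)/def2-SVP. This step's barrier is 9.5 kcal/mol at M06-2X/def2-TZVP and 7.9 kcal/mol at ωB97M-V/def2-TZVP: it moves by -1.6 kcal/mol. Its class, 453 steps computed alike, has a median of -1.4 kcal/mol for that change, with eight of ten from -2.0 kcal/mol to -0.9 kcal/mol: this step lies inside that span. The barrier at M06-2X/def2-TZVP with the class's median added came within 0.6 kcal/mol of the barrier at ωB97M-V/def2-TZVP in eight of ten or more of these steps: allow for as much on a next step of the class. On this step itself 9.5 kcal/mol with the median added gives 8.1 kcal/mol, 0.2 kcal/mol from the 7.9 kcal/mol at ωB97M-V/def2-TZVP: within that allowance.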